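`C=N[c:7]1o[n:2][cH:6][cH:1]1`

A methyleneamino group sits on C7 in `C=N[c:7]1o[n:2][cH:6][cH:1]1>>C=N[C:7]12O[N:2]1[CH:6]=[CH:1]2`, and C7 is also the ring carbon bonded to the ring oxygen. A carbon-nitrogen bond forms, an aromatic carbon-carbon bond becomes a double bond, an aromatic carbon-carbon bond becomes a single bond, an aromatic carbon-nitrogen bond becomes a single bond, an aromatic carbon-oxygen bond becomes a single bond and an aromatic nitrogen-oxygen bond becomes a single bond: this pattern the step shares with the other members of its class, steps that start from one molecule, all from two public data sets, all recomputed alike. Of a structure only the changing bonds, and which of them have an atom in common, decide on membership; 10 non-hydrogen atoms is the largest member's size.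

What is the reactant? It is an isoxazole, a five-membered aromatic ring. Round the ring run C7, the oxygen, N2, C6 and C1. C6 and C1 each carry one hydrogen, and N2 carries no substituent. The methyleneamino group is joined to C7 through its nitrogen and ends in a methylene carbon doubly bonded to that nitrogen.

Which bonds change between the labelled atoms? The ring oxygen links C7 and N2, and C7-N2 forms. C7-C1 drops to a single bond, C6-N2 drops to a single bond, and C6-C1 rises to a double bond.

What is new in the product? The new bond is shared by two rings: a three-membered ring holding the oxygen and a four-membered ring holding the carbon-carbon double bond. C7 now bears four single bonds, to N2, C1, the oxygen and the nitrogen of the methyleneamino group. N2 now bears three single bonds, to C7, C6 and the oxygen.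

Both barriers are electronic energies in the gas phase, counted from the minimum at the reactant end of the path, on geometries from B3LYP-D3(BJ)/def2-SVP. The barrier of this step: 91.1 kcal/mol at M06-2X/def2-TZVP; 88.6 kcal/mol at ωB97M-V/def2-TZVP; the move, -2.5 kcal/mol. The 33 steps of its class computed alike show -1.3 kcal/mol in the median for that change, eight of ten between -1.9 kcal/mol and -1.1 kcal/mol: this step lies under the lower end of that span. For a next step computed alike expect the barrier at ωB97M-V/def2-TZVP within 0.6 kcal/mol of its barrier at M06-2X/def2-TZVP plus the class's median: eight of ten or more of the counted steps lay inside. This step's own barriers, 91.1 kcal/mol at M06-2X/def2-TZVP and 88.6 kcal/mol at ωB97M-V/def2-TZVP, differ by 2.5 kcal/mol; the class's median added gives a sum of 89.8 kcal/mol, 1.2 kcal/mol away: outside the allowance. This step is itself among the 33 steps counted.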